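`CS/[CH:3]=[CH:9]/[CH:7]=[CH2:4].CN(C)C(=O)[CH:5]=[CH2:2]`

Six atoms make up the ring in which the bonds change: C3, C9, C7 and C4 of the diene `CS/[CH:3]=[CH:9]/[CH:7]=[CH2:4]`, and C5 and C2 of the amide `CN(C)C(=O)[CH:5]=[CH2:2]`. C3 carries the sulfur with its methyl group, and C4 is a methylene end. C5 carries the dimethylamide group, and C2 is a methylene end. Inside the ring, C7-C9 rises to a double bond, C4-C7 drops to a single bond, C9-C3 drops to a single bond and C5-C2 drops to a single bond.

Those changes are common to every path. What the structures leave open is how the ends pair up, as two new bonds have to form and there are two ways to join the four ends. In the meta pairing, C4-C5 forms and C3-C2 forms. Its exo member, with labels, runs `CS/[CH:3]=[CH:9]/[CH:7]=[CH2:4].CN(C)C(=O)[CH:5]=[CH2:2]>>CS[C@H:3]1[CH:9]=[CH:7][CH2:4][C@H:5](C(=O)N(C)C)[CH2:2]1`. In the ortho pairing, C4-C2 forms and C3-C5 forms, and the carbon carrying the sulfur ends up bonded to the carbon carrying the dimethylamide group. Its endo member runs `CS/[CH:3]=[CH:9]/[CH:7]=[CH2:4].CN(C)C(=O)[CH:5]=[CH2:2]>>CS[C@@H:3]1[CH:9]=[CH:7][CH2:4][CH2:2][C@@H:5]1C(=O)N(C)C`. Each pairing goes by two names, with the same bonds and different products: exo meta gives `CS[C@H]1C=CC[C@H](C(=O)N(C)C)C1`, endo meta `CS[C@H]1C=CC[C@@H](C(=O)N(C)C)C1`, endo ortho `CS[C@@H]1C=CCC[C@@H]1C(=O)N(C)C` and exo ortho `CS[C@@H]1C=CCC[C@H]1C(=O)N(C)C`.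

Three things have to be known before anything can be claimed. By bond order is meant the Wiberg bond order in the IAO basis, by charge the IAO charge, at B3LYP-D3(BJ)/def2-SVP. How far have the two new bonds come at each transition state? How high is each barrier? Do the barriers separate the pairings, the exo and endo names, or neither?

Start with the meta pairing, and with distances alone. C4-C5 at the transition state of the exo meta path, 2.32 Å, is longer than C3-C2, 2.12 Å, and C3-C2 at the transition state of the endo meta path, 2.16 Å, is shorter than C4-C5, 2.29 Å. Now the same question for the ortho pairing. The optimised structures have lengths of 2.00 Å for C4-C2 and 2.60 Å for C3-C5 at the transition state of the endo ortho path, and lengths of 2.03 Å for C4-C2 and 2.53 Å for C3-C5 at the transition state of the exo ortho path.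

Distances give no height, and a height needs a convention. Unless something else is named, an energy here is an electronic energy at ωB97M-V/def2-TZVP on geometries from B3LYP-D3(BJ)/def2-SVP in the gas phase, and a barrier is counted from the separated molecules. What barrier, then, does each path have? In rising order of the barrier in electronic energy above the separated molecules at ωB97M-V/def2-TZVP//B3LYP-D3(BJ)/def2-SVP in the gas phase: the exo ortho path, 12.9 kcal/mol, and the endo ortho path, 13.3 kcal/mol, about the same; the exo meta path, 15.7 kcal/mol, and the endo meta path, 16.6 kcal/mol, about the same.

Can the two ortho members be told apart? The barrier in electronic energy above the separated molecules at ωB97M-V/def2-TZVP//B3LYP-D3(BJ)/def2-SVP in the gas phase of the exo ortho path and that of the endo ortho path lie 0.4 kcal/mol apart, which counts as about the same. On that pair, the exo ortho path and the endo ortho path lie too close to name a winner. What separates the two exo members? In the calculation, the barrier in electronic energy above the separated molecules at ωB97M-V/def2-TZVP//B3LYP-D3(BJ)/def2-SVP in the gas phase of the exo ortho path lies 2.8 kcal/mol below that of the exo meta path. And how wide is the whole series? The four paths span a range of 3.7 kcal/mol between the lowest and the highest value of the barrier in electronic energy above the separated molecules at ωB97M-V/def2-TZVP//B3LYP-D3(BJ)/def2-SVP in the gas phase in the series.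

Is there any gap to speak of among the products? In rising order of the reaction energy in electronic energy between the separate, relaxed molecules of the two sides at ωB97M-V/def2-TZVP//B3LYP-D3(BJ)/def2-SVP in the gas phase: the exo ortho path, -47.0 kcal/mol, and the endo ortho path, -46.8 kcal/mol, and the endo meta path, -46.7 kcal/mol, and the exo meta path, -46.7 kcal/mol, about the same.

What sets the transition states apart? One question is where they stand on the way from the molecules to the ring: the transition state is early in all four paths. Another is which new bond has come further in the ortho structures. At the transition state of the endo ortho path, C4-C2 is further along than C3-C5, and at the transition state of the exo ortho path, C3-C5 is less advanced than C4-C2.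

And what charge does C5, the carbon carrying the dimethylamide group, hold? The meta structures show C5 with a charge of -0.20 e at the transition state of the exo meta path and C5 with a charge of -0.19 e at the transition state of the endo meta path. The ortho structures show C5 with a charge of -0.23 e at the transition state of the endo ortho path and C5 with a charge of -0.22 e at the transition state of the exo ortho path.

A sceptic asks for a second reading of the ortho pair. The endo member has a barrier of 5.3 kcal/mol in electronic energy above the separated molecules at B3LYP-D3(BJ)/def2-SVP in the gas phase on the endo ortho path. The exo member has a barrier of 5.2 kcal/mol in electronic energy above the separated molecules at B3LYP-D3(BJ)/def2-SVP in the gas phase on the exo ortho path.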